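Start from the drawing: `c1ccc([N+:6](=[CH2:2])[O-:7])cc1.FC(F)(F)C(F)(F)[CH:4]=[CH2:5]>>FC(F)(F)C(F)(F)[C@H:4]1[O:7][N:6](c2ccccc2)[CH2:2][CH2:5]1`. In the left-hand molecule, N6 carries three things: a phenyl ring, O7 and the methylene end C2. N6 has a formal plus charge and O7 a formal minus charge. In the right-hand molecule, C4 and C5 are the two carbons of the double bond. C4 holds a pentafluoroethyl group and one hydrogen, and C5 is a plain methylene end with two hydrogens. The phenyl ring thus sits on the atom between C2 and O7, and the pentafluoroethyl group sits directly on C4, while C5 has only hydrogens.

On the right of the arrow, the two molecules have become one ring with five atoms in it, nitrogen and oxygen side by side. The phenyl ring is still on the nitrogen, and the pentafluoroethyl group stands on the ring carbon next to the oxygen. Two bonds form: C2-C5 and O7-C4. C2-N6 drops to a single bond, and C5-C4 drops to a single bond as well.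

The step drawn here, read from left to right, is a 1,3-dipolar cycloaddition of a nitrone to an alkene.

The drawing leaves open how high the climb is, and where along the way its top lies. For the numbers from here on, here the level is B3LYP-D3(BJ)/def2-SVP in the gas phase, energies are told in electronic energy and a barrier is measured from the complex of the two partners, save where something else is named. The bond orders are of Wiberg's kind, in the IAO basis.

Look at the atom pairs that must join, C2 with C5 and O7 with C4. 1% of the way along the stretch of the path in which the bonds change, the electronic energy at B3LYP-D3(BJ)/def2-SVP in the gas phase lies 2.7 kcal/mol above the complex of the two partners; C2-C5 measures 2.84 Å (bond order 0.06), O7-C4 measures 2.68 Å (0.05).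

Where does the transition state lie? 47% of the stretch of the path in which the bonds change lies before the transition state.

How far have the two forming bonds come at that spot? At the transition state the two forming bonds stand, on average, at 33% of their change in bond order; under 40% counts as early and over 60% as late, so it is early; the per cent of the stretch measures something else, the place on the way. The shape there is endo, and the reacting atoms form a ring of five atoms.

How high is that pass? The calculation puts the pass at a barrier of 8.3 kcal/mol at B3LYP-D3(BJ)/def2-SVP in the gas phase, in electronic energy, above the complex of the two partners. Set right beside it is a barrier of 13.9 kcal/mol at ωB97M-V/def2-TZVP//B3LYP-D3(BJ)/def2-SVP in the gas phase, in electronic energy, above the complex of the two partners.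

Along the path the bonds change in one stage.

Then take C2-C5 and O7-C4 again. 51% of the way along the stretch of the path in which the bonds change, the electronic energy at B3LYP-D3(BJ)/def2-SVP in the gas phase lies 8.2 kcal/mol above the complex of the two partners; C2-C5 measures 2.10 Å (bond order 0.45), O7-C4 measures 2.25 Å (0.29). From the point at 51% of that stretch the energy has 39.6 kcal/mol yet to fall to the minimum at the product end of the path. For the step as drawn, the calculation has a reaction energy of -31.4 kcal/mol at B3LYP-D3(BJ)/def2-SVP in the gas phase, in electronic energy, between the minima at the two ends of the path.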